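Exam question: how high is the barrier of the step below, and what does each level of theory give for it on one set of structures?

The step as drawn is `C1CC1[N+:1](=[CH2:3])[O-:9].C/[N:4]=[CH:6]/CC(F)(F)F>>C[N:4]1[CH2:3][N:1](C2CC2)[O:9][C@H:6]1CC(F)(F)F`. In the left-hand molecule, N1 carries a cyclopropyl group, a methylene carbon, C3, and an oxygen, O9. N1 bears the formal positive charge and O9 the formal negative one. In the imine, N4 carries a methyl group, while C6 carries a hydrogen and a methylene group, which leads on to the trifluoromethyl group. Two bonds form, C3-N4 and O9-C6. C3-N1 drops to a single bond, and N4-C6 drops to a single bond. The step drawn here, read from left to right, is a 1,3-dipolar cycloaddition of a nitrone to an imine.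

At the saddle point the reacting atoms form a ring of five atoms, and the shape is exo: the methyl group on N4, the imine's nitrogen, points away from N1, the dipole's middle atom. The saddle point and the minima on both sides were optimised at B3LYP-D3(BJ)/def2-SVP, and every other level here is a single point on those geometries. How high is the barrier at each level? What is the reaction energy at each? How far does each barrier lie from the one at the geometry's own level?

What follows is electronic energy at B3LYP-D3(BJ)/def2-SVP in the gas phase, with each barrier counted from the separated molecules, wherever nothing else is named. The step has a 13.3 kcal/mol barrier at B3LYP-D3(BJ)/def2-SVP in the gas phase, in electronic energy, above the separated molecules. The level that shares its basis set with the geometry's own gives a 14.4 kcal/mol barrier at ωB97X-D/def2-SVP//B3LYP-D3(BJ)/def2-SVP in the gas phase, in electronic energy, above the separated molecules. Then comes a 13.3 kcal/mol barrier at M06-2X/6-31G(d)//B3LYP-D3(BJ)/def2-SVP in the gas phase, in electronic energy, above the separated molecules. The two remaining levels share one basis set. The first of them yields a 15.6 kcal/mol barrier at PBE0-D3(BJ)/def2-TZVP//B3LYP-D3(BJ)/def2-SVP in the gas phase, in electronic energy, above the separated molecules. The second yields a 16.2 kcal/mol barrier at ωB97M-V/def2-TZVP//B3LYP-D3(BJ)/def2-SVP in the gas phase, in electronic energy, above the separated molecules.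

Now the reaction energies, in the same order of levels. The step from the two molecules to the product has a reaction energy of -23.5 kcal/mol at B3LYP-D3(BJ)/def2-SVP in the gas phase, in electronic energy, between the separate, relaxed molecules of the two sides. Next stands a reaction energy of -30.3 kcal/mol at ωB97X-D/def2-SVP//B3LYP-D3(BJ)/def2-SVP in the gas phase, in electronic energy, between the separate, relaxed molecules of the two sides. Then comes a reaction energy of -31.8 kcal/mol at M06-2X/6-31G(d)//B3LYP-D3(BJ)/def2-SVP in the gas phase, in electronic energy, between the separate, relaxed molecules of the two sides. The pair that shares a basis set gives a reaction energy of -24.2 kcal/mol at PBE0-D3(BJ)/def2-TZVP//B3LYP-D3(BJ)/def2-SVP in the gas phase, in electronic energy, between the separate, relaxed molecules of the two sides and a reaction energy of -26.3 kcal/mol at ωB97M-V/def2-TZVP//B3LYP-D3(BJ)/def2-SVP in the gas phase, in electronic energy, between the separate, relaxed molecules of the two sides.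

Now each barrier against the geometry's own level, in the same order. For the level with the shared basis set, from B3LYP-D3(BJ)/def2-SVP to ωB97X-D/def2-SVP//B3LYP-D3(BJ)/def2-SVP the barrier, counted from the separated molecules, rises by 1.1 kcal/mol; both barriers are in electronic energy in the gas phase. For the next level in line, from B3LYP-D3(BJ)/def2-SVP to M06-2X/6-31G(d)//B3LYP-D3(BJ)/def2-SVP the barrier, counted from the separated molecules, moves by 0.0 kcal/mol: the two values count as about the same; both barriers are in electronic energy in the gas phase. Of the remaining pair, from B3LYP-D3(BJ)/def2-SVP to PBE0-D3(BJ)/def2-TZVP//B3LYP-D3(BJ)/def2-SVP the barrier, counted from the separated molecules, rises by 2.3 kcal/mol; both barriers are in electronic energy in the gas phase. And for the last level, from B3LYP-D3(BJ)/def2-SVP to ωB97M-V/def2-TZVP//B3LYP-D3(BJ)/def2-SVP the barrier, counted from the separated molecules, rises by 2.9 kcal/mol; both barriers are in electronic energy in the gas phase.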